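Look at the groups around the reacting atoms in the reaction as drawn: `CC(C)(C)[S@:2]([S:6][CH3:4])=[O:7]>>[CH2:4]=[S:6].CC(C)(C)[S:2][OH:7]`. The step drawn here, read from left to right, is a syn elimination of a thiosulfinate over five centres, giving a thiocarbonyl compound and a sulfenic acid. What sits at the reacting atoms? S2 carries a tert-butyl group, the oxygen O7 by a double bond, and S6, and it is drawn with a defined configuration. S6 links S2 to C4, and C4 is a methyl carbon, one of whose hydrogens is named H4. Which bonds change? H4 passes from C4 to O7: the H4-O7 bond forms and the C4-H4 bond breaks. The S2-S6 bond breaks as well. C4-S6 rises to a double bond, and S2-O7 drops to a single bond. What comes out? One product is thioformaldehyde, a methylene end on S6. The other is tert-butyl sulfenic acid, in which S2 bears O7 and O7 bears the former H4. A solvent model enters by single points alone, on the geometries optimised in the gas phase; barriers are heights above the reactant at its lowest located minimum; barriers are told in electronic energy, at B3LYP-D3(BJ)/def2-SVP. The barrier of this step is 18.1 kcal/mol in the gas phase, 19.3 kcal/mol in a conductor-like polarizable continuum model of acetonitrile; the shift with the change of medium is +1.2 kcal/mol. Looking at all 89 counted steps of this class, the barrier shifts by a median of +0.9 kcal/mol, in eight of ten steps by +0.1 kcal/mol to +1.5 kcal/mol; this step belongs to those counted and lies within that span. With a further step of the class in view, add 0.9 kcal/mol to its barrier in the gas phase to estimate the one in the conductor-like model of acetonitrile; that estimate has a margin of 0.8 kcal/mol, the span's greatest distance from the median; such a margin leaves the continuum model's own error aside; more than half of the median shift is margin here (0.8 kcal/mol of 0.9 kcal/mol): the direction carries to a further step, the size much less so. Carried out on this step, the rule gives 18.1 kcal/mol plus 0.9 kcal/mol, that is 19.0 kcal/mol; in the conductor-like model of acetonitrile the calculation finds 19.3 kcal/mol, so that 0.3 kcal/mol lies between the two, inside the margin; without the 0.9 kcal/mol of the rule the gap is 1.2 kcal/mol. The def2-SVP basis is too small for the bonds of oxidised sulfur. This step's gas-phase barrier is better taken from ωB97M-V/def2-TZVP, which on the same geometries gives 28.2 kcal/mol.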